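Which groups sit at the reacting atoms? In the azide `COC[N:3]=[N+:1]=[N-:5]` a methoxymethyl group stands on N3, the central nitrogen is N1, and N5 is the bare terminal nitrogen. In the ketone `C=CC(=O)[CH:2]=[CH2:8]` the carbonyl group stands on C2, which carries one hydrogen, and C8 is the methylene end of the same double bond. A second vinyl group sits on the carbonyl carbon and takes no part.

What joins what? The step is drawn as `COC[N:3]=[N+:1]=[N-:5].C=CC(=O)[CH:2]=[CH2:8]>>C=CC(=O)[C@H:2]1[N:3](COC)[N:1]=[N:5][CH2:8]1`. The step drawn here, read from left to right, is a 1,3-dipolar cycloaddition of an azide to an alkene. N3-C2 forms and N5-C8 forms. C2-C8 drops to a single bond, and N3-N1 drops to a single bond. The product carries a five-membered ring with three nitrogen atoms in a row.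

How high should the climb be? One would expect the ketone to lower the empty orbital of the alkene, and that should ease the barrier against a plain alkene. The forecaster judged that the methoxymethyl group would neither help nor hinder much. The forecaster expected a barrier typical of such an activated partner.

How much energy should the step give back? The forecaster reasoned that trading two pi bonds for two sigma bonds should make the step clearly downhill. It expected the gain to be somewhat reduced by the conjugation lost at C2 and by the nitrogen-nitrogen double bond kept in the product.

Now the climb itself. The setting, unless another is named: electronic energy, ωB97M-V/def2-TZVP//B3LYP-D3(BJ)/def2-SVP, the gas phase, with a barrier measured from the separated molecules. The calculation finds a barrier of 17.0 kcal/mol at ωB97M-V/def2-TZVP//B3LYP-D3(BJ)/def2-SVP in the gas phase, in electronic energy, above the separated molecules. The blind forecast of 19.0 kcal/mol for the barrier in electronic energy above the separated molecules at ωB97M-V/def2-TZVP//B3LYP-D3(BJ)/def2-SVP in the gas phase lies 2.0 kcal/mol over the calculated value and counts as a hit.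

Must the count start from the separated molecules? It can also start from the complex of the two partners, the minimum at the reactant end of the path. The same saddle point then carries a barrier of 22.7 kcal/mol at ωB97M-V/def2-TZVP//B3LYP-D3(BJ)/def2-SVP in the gas phase, in electronic energy, above the complex of the two partners.

How far apart do the two starting points lie? Counted from the complex of the two partners the barrier in electronic energy at B3LYP-D3(BJ)/def2-SVP in the gas phase is 8.1 kcal/mol higher than counted from the separated molecules. The depth of the complex is no sharp number here: in a double-zeta basis close partners borrow each other's basis functions, and that lowers both the complex and the transition state by a few kcal/mol against the separated molecules.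

What does the method do to the number? One set of structures, the saddle point and the minima on both sides as optimised at B3LYP-D3(BJ)/def2-SVP, gives a barrier in electronic energy above the separated molecules in the gas phase of 9.7 kcal/mol at B3LYP-D3(BJ)/def2-SVP, 18.8 kcal/mol at M06-2X/def2-TZVP, 13.7 kcal/mol at ωB97X-D/def2-SVP and 17.0 kcal/mol at ωB97M-V/def2-TZVP. The shifts come one at a time. In electronic energy in the gas phase, the change from B3LYP-D3(BJ)/def2-SVP to ωB97X-D/def2-SVP//B3LYP-D3(BJ)/def2-SVP raises the barrier, counted from the separated molecules, by 4.0 kcal/mol. In electronic energy in the gas phase, the change from B3LYP-D3(BJ)/def2-SVP to M06-2X/def2-TZVP//B3LYP-D3(BJ)/def2-SVP raises the barrier, counted from the separated molecules, by 9.1 kcal/mol.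

Where does the step lead? The step ends with a reaction energy of -31.5 kcal/mol at ωB97M-V/def2-TZVP//B3LYP-D3(BJ)/def2-SVP in the gas phase, in electronic energy, between the separate, relaxed molecules of the two sides. The blind forecast of -27.0 kcal/mol for the reaction energy in electronic energy between the separate, relaxed molecules of the two sides at ωB97M-V/def2-TZVP//B3LYP-D3(BJ)/def2-SVP in the gas phase lies 4.5 kcal/mol over the calculated value. The path shows a reaction energy of -20.9 kcal/mol at ωB97M-V/def2-TZVP//B3LYP-D3(BJ)/def2-SVP in the gas phase, in electronic energy, between the minima at the two ends of the path. The path also shows a reaction energy of -16.2 kcal/mol at B3LYP-D3(BJ)/def2-SVP in the gas phase, in electronic energy, between the minima at the two ends of the path.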